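What does the step `C[C:4]1=[CH:6][CH:7]=[C:3](Cl)[CH2:5][S:8](=O)(=O)[CH2:2]1>>C[C:4](/[CH:6]=[CH:7]\[C:3](Cl)=[CH2:5])=[CH2:2].O=[S:8]=O` do to its bonds, and how high is its barrier? The sulfur S8 carries two oxygens and stands between two methylene carbons, C2 and C5. C2 is bonded to C4, which bears a methyl group, and C5 is bonded to C3, which bears a chlorine atom. The reactant `C[C:4]1=[CH:6][CH:7]=[C:3](Cl)[CH2:5][S:8](=O)(=O)[CH2:2]1` is a seven-membered ring, closed on the far side of S8 by C6 and C7, each with one hydrogen; C6-C4 and C3-C7 are its two double bonds, linked by the single bond C7-C6. As drawn, from left to right, this step is a cheletropic loss of sulfur dioxide from a 2,7-dihydrothiepine 1,1-dioxide to a hexa-1,3,5-triene whose middle double bond is cis along the chain. Two bonds break, C5-S8 and C2-S8, and S8 leaves with its two oxygens as sulfur dioxide, `O=S=O`. The ring opens to the chain `[CH2:2]=[C:4](C)/[CH:6]=[CH:7]\[C:3](=[CH2:5])Cl`. C6-C4 and C3-C7 each drop to a single bond, while C5-C3, C4-C2 and C7-C6 each rise to a double bond. C2 and C5 are now the methylene ends of the chain, and each has lost its bond to sulfur. Counted from the reactant at its lowest located minimum: electronic energies, gas phase, geometries from B3LYP-D3(BJ)/def2-SVP throughout. This step's barrier reads 34.4 kcal/mol at M06-2X/def2-TZVP and 37.1 kcal/mol at ωB97M-V/def2-TZVP, a move by +2.7 kcal/mol. That move has a median of +2.7 kcal/mol in its class (109 steps computed alike) and runs from +2.5 kcal/mol to +3.0 kcal/mol in eight of ten: this step lies inside that span. With the median of the class added, the barrier at M06-2X/def2-TZVP met the one at ωB97M-V/def2-TZVP within 0.3 kcal/mol in eight of ten or more of the counted steps; the same sum and allowance serve for a next step computed alike. This step itself: 34.4 kcal/mol at M06-2X/def2-TZVP against 37.1 kcal/mol at ωB97M-V/def2-TZVP, 2.7 kcal/mol apart; with the median added 37.1 kcal/mol, 0.0 kcal/mol apart: within the allowance. This step is not among the 109 steps counted.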